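`C[Si:6](C)(C)[C@H:5]1[CH:1]=[CH:8][CH:4]=[C:9]1c1ccco1>>C[Si:6](C)(C)[C@@H:1]1[CH:5]=[C:9](c2ccco2)[CH:4]=[CH:8]1`

`C[Si:6](C)(C)[C@H:5]1[CH:1]=[CH:8][CH:4]=[C:9]1[N+](=O)[O-]>>C[Si:6](C)(C)[C@@H:1]1[CH:5]=[C:9]([N+](=O)[O-])[CH:4]=[CH:8]1`

The two reactions drawn here belong to one class: read from left to right, each is a [1,5]-sigmatropic shift of a silyl group around a cyclopentadiene ring.

Both reactions share a trimethylsilyl group and a five-membered carbon ring. The ring atoms run C5, C1, C8, C4, C9 and back to C5, and the silicon atom Si6 carries three methyl groups throughout. Each reactant is a cyclopentadiene with Si6 on C5, the one saturated ring carbon, which also bears a hydrogen; the double bonds lie between C1 and C8 and between C4 and C9. In both reactions Si6-C1 forms and Si6-C5 breaks, so silicon passes from C5 to its ring neighbour C1. C5-C9 and C8-C4 rise to double bonds, while C1-C8 and C4-C9 drop to single bonds. The one group that is changed stands on C9: a 2-furyl ring, attached through a ring carbon, in the 2-furyl member, and a nitro group, attached through nitrogen, in the nitro member. C9 is a direct neighbour of C5, the carbon whose bond to silicon breaks, and C5 stands between C9 and C1, where the new bond forms. Each product is again a cyclopentadiene, now with Si6 on the saturated carbon C1, and C9 keeps its group and carries a double bond to C5.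

No structure is optimised anew for either level: the geometries are those of B3LYP-D3(BJ)/def2-SVP; the numbers compared are electronic energies in the gas phase; a gap is called only where it is larger than 1.0 kcal/mol; for either member a barrier is the height above the reactant at its lowest located minimum.

At B3LYP-D3(BJ)/def2-SVP, the 2-furyl member has a barrier of 15.4 kcal/mol and the nitro member one of 13.6 kcal/mol: the nitro member has the lower one, by 1.8 kcal/mol.

The barriers at B3LYP-D3(BJ)/def2-TZVP are 15.6 kcal/mol for the 2-furyl member and 13.2 kcal/mol for the nitro member, a gap of 2.4 kcal/mol with the nitro member as the lower.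

The 2-furyl member's barrier moves by +0.2 kcal/mol from B3LYP-D3(BJ)/def2-SVP to B3LYP-D3(BJ)/def2-TZVP, the nitro member's by -0.4 kcal/mol; the nitro member's barrier less the 2-furyl member's makes a gap of -1.8 kcal/mol before the change and of -2.4 kcal/mol after, a move of 0.6 kcal/mol.

Taking the counted pairs of the class together, 132 pairs of 107 reactions, the same change of level moves a barrier by 0.4 kcal/mol in the median and a pair's gap by 0.3 kcal/mol, sizes without sign; eight of ten gaps move by 0.6 kcal/mol or less; among the 98 pairs with a called gap at B3LYP-D3(BJ)/def2-SVP the order is the same at B3LYP-D3(BJ)/def2-TZVP for 93, the other way round for none and too close to call for 5; the count holds this pair too.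

Should a further pair of this class come up, carry the gap over from B3LYP-D3(BJ)/def2-SVP to B3LYP-D3(BJ)/def2-TZVP unchanged and allow 0.6 kcal/mol, which covers eight cases of ten; the barriers themselves move somewhat further: 0.4 kcal/mol in the median against 0.3 kcal/mol, less than twice as far; what is counted is how the change of level carries through a pair, not the error of either level.

Here the gap moves by 0.6 kcal/mol and so lies within the 0.6 kcal/mol that eight of ten keep; the pair's order holds: the nitro member has the lower barrier at B3LYP-D3(BJ)/def2-SVP and at B3LYP-D3(BJ)/def2-TZVP.

How often such an estimate holds was counted on some computed cases of the class; for further cases it may hold less often.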